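`COC(=O)[N:4]=[N+:7]=[N-:5].C/[CH:8]=[CH:3]/C=O`

The ring I watch has five atoms, N4, N7, N5, C3 and C8, and I read them off the reaction as drawn: `COC(=O)[N:4]=[N+:7]=[N-:5].C/[CH:8]=[CH:3]/C=O>>COC(=O)[N:4]1[N:7]=[N:5][C@@H:3](C=O)[C@@H:8]1C`. As drawn, from left to right, this step is a 1,3-dipolar cycloaddition of an azide to an alkene. N4 carries the methoxycarbonyl group, and N5 is the terminal nitrogen of the azide. C3 carries the aldehyde group, and C8 carries the methyl group. Two bonds form, N4-C8 and N5-C3, and these close the ring. N4-N7 drops to a single bond. C8-C3 drops to a single bond. In the transition state, a carbonyl group is s-cis to the reacting double bond beside it.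

One saddle point stands between these two ends, and I want its height. How high is it? From which zero do I count it? What becomes of the number on the same geometries at other levels? Where does the step end? I take these questions in that order.

An energy needs a convention, and I fix mine now: unless something else is named, an energy here is an electronic energy at ωB97M-V/def2-TZVP on geometries from B3LYP-D3(BJ)/def2-SVP in the gas phase and a barrier is counted from the separated molecules. On that footing the calculation gives a barrier of 19.6 kcal/mol in electronic energy above the separated molecules at ωB97M-V/def2-TZVP//B3LYP-D3(BJ)/def2-SVP in the gas phase. I write that down as my reference height.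

Now the zero. The two partners can meet in a complex, and that minimum at the reactant end of the path is a starting point of its own. From there I get a barrier of 23.1 kcal/mol in electronic energy above the complex of the two partners at ωB97M-V/def2-TZVP//B3LYP-D3(BJ)/def2-SVP in the gas phase. I keep both numbers for the one saddle point.

How far apart do the two zeros lie on the level of the geometries? Counted from the complex of the two partners the barrier in electronic energy at B3LYP-D3(BJ)/def2-SVP in the gas phase is 7.4 kcal/mol higher than counted from the separated molecules. Keep basis-set superposition in mind: with a double-zeta basis, partners that sit close use each other's basis functions, so the complex and the saddle point both come out a few kcal/mol too low relative to the separated molecules.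

Next I leave the geometries alone and change the level of the energy. On the geometries optimised at B3LYP-D3(BJ)/def2-SVP, the saddle point's and those of the minima on both sides, the barrier in electronic energy above the separated molecules in the gas phase comes to 12.2 kcal/mol at B3LYP-D3(BJ)/def2-SVP, 18.6 kcal/mol at B3LYP/6-31G(d), 11.5 kcal/mol at B3LYP-D3(BJ)/6-31G(d), 21.8 kcal/mol at ωB97X-D/def2-TZVP and 19.6 kcal/mol at ωB97M-V/def2-TZVP. I now go through three shifts against the geometry's own level, one at a time. Set against B3LYP-D3(BJ)/def2-SVP, B3LYP/6-31G(d)//B3LYP-D3(BJ)/def2-SVP raises the barrier, counted from the separated molecules, by 6.4 kcal/mol; both barriers are in electronic energy in the gas phase. Next, set against B3LYP-D3(BJ)/def2-SVP, B3LYP-D3(BJ)/6-31G(d)//B3LYP-D3(BJ)/def2-SVP moves the barrier, counted from the separated molecules, by 0.7 kcal/mol: the two values count as about the same; both barriers are in electronic energy in the gas phase. Then, set against B3LYP-D3(BJ)/def2-SVP, ωB97X-D/def2-TZVP//B3LYP-D3(BJ)/def2-SVP raises the barrier, counted from the separated molecules, by 9.6 kcal/mol; both barriers are in electronic energy in the gas phase. Every one of these numbers belongs to the same saddle point.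

My last question is where the step leads. The step shows a reaction energy that comes to -17.3 kcal/mol in electronic energy between the minima at the two ends of the path at B3LYP-D3(BJ)/def2-SVP in the gas phase. The path shows a reaction energy that comes to -23.4 kcal/mol in electronic energy between the minima at the two ends of the path at ωB97M-V/def2-TZVP//B3LYP-D3(BJ)/def2-SVP in the gas phase.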